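Start with what sits on the reacting atoms. In `CC(=O)[N-:2][N+:7](C)=[CH2:4]` the methylene end C4 is double-bonded to the positively charged N7, which also carries a methyl group. Next to N7 stands N2, drawn with the negative charge and bearing an acetyl group. The partner `C[C:3]#[C:9]Br` is an alkyne with a methyl group on C3 and a bromine on C9. C4-C9 forms and N2-C3 forms in the same step. That closes the five-membered ring of `CC(=O)[N:2]1[N:7](C)[CH2:4][C:9](Br)=[C:3]1C`, where C4-N7 drops to a single bond and C9-C3 drops to a double bond.

How high would one put the climb from the drawings alone? The forecaster reasoned that the acetyl group on the anionic nitrogen pulls electron density away and should make the dipole a poorer donor. It thought that the methyl group and the bromine on the alkyne would give a mismatched partner. The forecaster argued that an alkyne must bend at both carbons on the way up, so the cost of distorting it should add to the barrier. For the energy released, the forecaster reasoned that two pi bonds would be traded for two sigma bonds and that the separated charges would be cancelled. It expected a strongly downhill step, offset somewhat by the loss of the acetyl group's stabilisation of the anionic nitrogen.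

Now to the computed values, with the convention stated once: barriers are counted from the separated molecules; unless something else is named they are given in electronic energy, in the gas phase, at ωB97M-V/def2-TZVP//B3LYP-D3(BJ)/def2-SVP. For this saddle point the calculation finds an 11.3 kcal/mol barrier in electronic energy above the separated molecules at ωB97M-V/def2-TZVP//B3LYP-D3(BJ)/def2-SVP in the gas phase. On the height of the climb, the blind forecast of 26.0 kcal/mol for the barrier in electronic energy above the separated molecules at ωB97M-V/def2-TZVP//B3LYP-D3(BJ)/def2-SVP in the gas phase was 14.7 kcal/mol too high. The ring closure itself comes with a reaction energy in electronic energy between the separate, relaxed molecules of the two sides at ωB97M-V/def2-TZVP//B3LYP-D3(BJ)/def2-SVP in the gas phase that comes to -68.3 kcal/mol. The blind forecast of -48.0 kcal/mol for the reaction energy in electronic energy between the separate, relaxed molecules of the two sides at ωB97M-V/def2-TZVP//B3LYP-D3(BJ)/def2-SVP in the gas phase was 20.3 kcal/mol too high.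

The same saddle point can be quoted in other kinds of energy. As a start, going from electronic energy to electronic energy with zero-point energy at B3LYP-D3(BJ)/def2-SVP in the gas phase raises the barrier, counted from the separated molecules, by 1.1 kcal/mol. The enthalpy of activation is the difference in heat content between the saddle point and the starting molecules, thermal motion at the chosen temperature included. For this system, going from electronic energy to enthalpy at B3LYP-D3(BJ)/def2-SVP in the gas phase moves the barrier, counted from the separated molecules, by 0.6 kcal/mol, which counts as about the same. The next kind is the free energy, where going from electronic energy to free energy (harmonic, 1 atm) at B3LYP-D3(BJ)/def2-SVP in the gas phase raises the barrier, counted from the separated molecules, by 13.1 kcal/mol. With the low modes treated differently, going from electronic energy to free energy (low modes after Grimme, 1 atm) at B3LYP-D3(BJ)/def2-SVP in the gas phase raises the barrier, counted from the separated molecules, by 13.5 kcal/mol. Changing the standard state leaves a 22.9 kcal/mol barrier in free energy (low modes after Grimme, 1 M) above the separated molecules at ωB97M-V/def2-TZVP//B3LYP-D3(BJ)/def2-SVP in the gas phase. In the harmonic treatment the result is a 22.5 kcal/mol barrier in free energy (harmonic, 1 M) above the separated molecules at ωB97M-V/def2-TZVP//B3LYP-D3(BJ)/def2-SVP in the gas phase.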